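Which bonds have to be made and broken in `C1COC([N+:8]([BH3-:9])=[CH2:7])O1>>C1COC([N:8]([BH2:9])[CH3:7])O1`?

The step drawn here, read from left to right, is a hydride shift from boron to carbon in the Lewis adduct of a borane and an imine. The step starts from the Lewis adduct of the borane and the imine, and the B-N bond stays; the saddle point and the path are computed here for that adduct alone, in the gas phase.

H9-C7 forms, B9-H9 breaks, and C7-N8 drops to a single bond.

What sits at these atoms in the reactant? N8 carries a formal positive charge and has three partners: B9, C7 and a ring carbon. B9 carries a formal negative charge and holds H9 and two further hydrogens. C7 is a methylene end.

What is the ring on N8? It has five members, and the carbon bonded to N8 stands between its two oxygen atoms.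

What does the product look like at these atoms? Both formal charges are gone. C7 is a methyl carbon with the former H9 as its third hydrogen, and B9 holds two hydrogens.

One level serves throughout, B3LYP-D3(BJ)/def2-SVP, and the energies are electronic; a barrier is counted from the reactant at its lowest located minimum; no structure was relaxed in a solvent model: each such model acts on the gas-phase geometries as they are.

This step's barrier stands at 27.0 kcal/mol in the gas phase and at 29.0 kcal/mol in a conductor-like polarizable continuum model of toluene: the change of medium shifts the barrier by +2.0 kcal/mol.

Looking at all 108 counted steps of this class, the shift of the barrier has +1.4 kcal/mol as its median and +1.0 kcal/mol to +1.8 kcal/mol as the span of eight in ten; this step, itself counted, lies above that span.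

As for a further step of this class, its barrier in the gas phase plus 1.4 kcal/mol stands for the one in the conductor-like model of toluene, plus or minus 0.4 kcal/mol (so far does the span reach from its median); no error of a continuum model is in that margin, only the spread of the shift.

Taking this step as the case, 27.0 kcal/mol plus 1.4 kcal/mol is 28.4 kcal/mol, while the conductor-like model of toluene gives 29.0 kcal/mol; the two lie 0.6 kcal/mol apart, outside the margin; without the 1.4 kcal/mol of the rule the gap is 2.0 kcal/mol.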